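Let us start with what is drawn on the board. The reactant `C=C[C:3]1([NH2:4])[CH2:5][C:9]1(N)O` is a ring of three carbons: C3, C5 and C9. C3 carries a vinyl group and the amino group whose nitrogen is N4. C5 is a plain methylene. C9 carries an amino group of its own and a hydroxyl group. The product `C=C[C:3](=[CH2:5])[C:9](N)(O)[NH2:4]` is an open chain. In it N4 sits on C9, which now bears two amino groups and the hydroxyl, and C5 is a terminal methylene end joined to C3 next to the vinyl group.

We can read the changes straight from the two drawings. C9-C5 breaks, and the ring is gone. C3-N4 breaks. C9-N4 forms. C3-C5 rises to a double bond. The reacting atoms C3, N4, C9 and C5 form a ring of four atoms at the saddle point.

What would one expect from the drawings alone? The forecaster reasoned that the amino and hydroxyl groups on C9 could support positive charge there. It reasoned that the vinyl group on C3 could spread out electron density left on C3 and C5. The forecaster concluded that the ring bond C9-C5 should be the weakest link and should stretch first. The forecaster pictured N4 swinging over to C9 only afterwards, so that the path would pass one saddle and yet run in two stages. The saddle point was expected to lie in the middle of the change. The forecaster judged the shift of an amino group with ring cleavage to be demanding, but it thought that ring opening and the new diene should help the barrier.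

Now we walk along the path, and we need two conventions. For the bonds, the bond orders are of Wiberg's kind, in the IAO basis. For the energies, unless something else is named, an energy here is an electronic energy at B3LYP-D3(BJ)/def2-SVP in the gas phase, and a barrier is counted from the minimum at the reactant end of the path.

We stop near the top and look at the four-membered array, at the old ring bond, at the nitrogen and its two carbon partners: 49% into the stretch of the path in which the bonds change, the electronic energy at B3LYP-D3(BJ)/def2-SVP in the gas phase stands at 64.5 kcal/mol above the minimum at the reactant end of the path; C9-N4 is 2.36 Å long (bond order 0.14), C9-C5 is 2.38 Å long (0.12), C3-N4 is 1.76 Å long (0.58). Where is the saddle point itself? The transition state lies at 52% of the stretch of the path in which the bonds change. On its position: the blind forecast that the transition state would be central holds: judged by how far the bond changes have come, the transition state is central.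

How high is the top? The path's own level yields a barrier of 64.8 kcal/mol in electronic energy above the minimum at the reactant end of the path at B3LYP-D3(BJ)/def2-SVP in the gas phase. A single-point energy on the same geometries gives a barrier of 67.8 kcal/mol in electronic energy above the minimum at the reactant end of the path at ωB97M-V/def2-TZVP//B3LYP-D3(BJ)/def2-SVP in the gas phase. As for the height, the blind forecast of 38.0 kcal/mol for the barrier in electronic energy above the minimum at the reactant end of the path at B3LYP-D3(BJ)/def2-SVP in the gas phase was 26.8 kcal/mol too low.

Which bond goes when? C9-C5 is half changed at 32% of the stretch of the path in which the bonds change. C3-N4 is half changed at 51% of that stretch, and C9-N4 is half changed at 71% of that stretch. The blind forecast that C9-C5 would change before C9-N4 along the path holds: along the path C9-N4 lags behind C9-C5.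

Next we go to the product end and look at where the nitrogen has arrived and how much of its old attachment remains: 98% into the stretch of the path in which the bonds change, the electronic energy at B3LYP-D3(BJ)/def2-SVP in the gas phase stands at 8.5 kcal/mol above the minimum at the reactant end of the path; C9-N4 is 1.67 Å long (bond order 0.86), C9-C5 is 2.48 Å long (0.01), C3-N4 is 2.24 Å long (0.03).

One question is left, the shape of the whole path. The blind forecast that the path would run in two stages does not hold: the path has a single stage.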